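Look at the groups around the labelled atoms in `c1c(OCCc2c(C)oc(n2)-c2ccccc2)cc2c([C@H]([C:5](C)C)CC2)c1.C(OC)([CH:8]=[CH2:6])=O>>c1(c(nc(o1)-c1ccccc1)CCOc1ccc2c(c1)CC[C@H]2[C:5](C)(C)[CH2:6][CH:8]C(=O)OC)C`. In the substrate, C5 is the radical carbon, with three carbon neighbours: two methyl groups and a ring carbon. Elsewhere, the substrate carries an ether chain that ends in an oxazole ring bearing a methyl and a phenyl group, and none of those atoms carries a label. In the methyl acrylate, C6 is a methylene end with nothing but hydrogen on it, while C8 bears one hydrogen and the ester group.

What happens here is an attack of a carbon radical on an alkene that carries an acceptor group.

Which bonds have to change? C5-C6 forms, between the radical carbon and the methylene end. C6-C8 becomes a single bond, and the product shows the radical carbon at C8, beside the ester group. No drawn bond breaks. In the product, C5 has four carbon neighbours.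

How close do C5 and C6 stand at the transition state, and how long is the alkene bond there? That structure has C5-C6 at 2.29 Å in the transition structure and C6-C8 measuring 1.36 Å at the saddle point. The methyl acrylate side of the reaction has C6-C8 of length 1.33 Å at the reactant end of the path. The product has C6-C8 at 1.48 Å at the path's product end, beside a C5-C6 separation of 1.56 Å at the path's product end.

What is the barrier, and what energy separates the two sides of the step? For both questions, counting starts at the two partners' complex, with gas-phase electronic energy. The origin of both geometries and energies is a neural network potential named OrbMol v2. The addition of C5 to C6 has a 3.3 kcal/mol barrier. The step as a whole comes with a reaction energy of -23.8 kcal/mol from one end of the path to the other. The barrier starts from one arrangement and conformer of the partners, and a lower one may exist. The potential was fitted to ωB97M-V in def2-TZVPD.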